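Two bonds have to be made in the step we are drawing on the board, `Fc1c(F)c(F)c([N:5]=[N+:7]=[N-:3])c(F)c1F.c1cc([C:2]#[CH:8])co1>>Fc1c(F)c(F)c(-[n:5]2[n:7][n:3][c:2](-c3ccoc3)[cH:8]2)c(F)c1F`: N5-C8 and N3-C2. No bond has to break outright. C8-C2 starts as the triple bond of the alkyne and N7-N3 as the terminal link of the azide chain, and on the right-hand side both stand inside the new ring. That product carries a five-membered ring with three nitrogens in a row. The pentafluorophenyl ring stays on N5, the furan ring stays on C2, and C8 keeps its hydrogen.

The step drawn here, read from left to right, is a 1,3-dipolar cycloaddition of an azide to an alkyne.

Our structures come from one level: the saddle point and the minima on both sides are optimised at B3LYP-D3(BJ)/def2-SVP in the gas phase, and every other level we bring in is a single point on those structures. Two questions now stand on the board. How high is the saddle point above the two separated molecules? And how far does that number differ from level to level on these same structures?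

Energies are given in electronic energy at B3LYP-D3(BJ)/def2-SVP in the gas phase and a barrier is counted from the separated molecules, unless something else is named. Our starting value, from the calculation, is an 11.8 kcal/mol barrier in electronic energy above the separated molecules at B3LYP-D3(BJ)/def2-SVP in the gas phase. Next on the board comes a 17.5 kcal/mol barrier in electronic energy above the separated molecules at B3LYP/def2-SVP//B3LYP-D3(BJ)/def2-SVP in the gas phase. We then change the basis set and write down a 10.3 kcal/mol barrier in electronic energy above the separated molecules at B3LYP-D3(BJ)/6-31G(d)//B3LYP-D3(BJ)/def2-SVP in the gas phase. Another functional on the original basis set brings a 12.1 kcal/mol barrier in electronic energy above the separated molecules at PBE0-D3(BJ)/def2-SVP//B3LYP-D3(BJ)/def2-SVP in the gas phase. The last two levels share one basis set of their own. The first of them offers a 20.8 kcal/mol barrier in electronic energy above the separated molecules at M06-2X/def2-TZVP//B3LYP-D3(BJ)/def2-SVP in the gas phase. The second offers a 20.4 kcal/mol barrier in electronic energy above the separated molecules at ωB97X-D/def2-TZVP//B3LYP-D3(BJ)/def2-SVP in the gas phase.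

Now we turn to the other end of the path, and ask where the product lies. Our starting entry here is a -69.5 kcal/mol reaction energy in electronic energy between the separate, relaxed molecules of the two sides at B3LYP-D3(BJ)/def2-SVP in the gas phase. Beside it we write a -63.6 kcal/mol reaction energy in electronic energy between the separate, relaxed molecules of the two sides at B3LYP/def2-SVP//B3LYP-D3(BJ)/def2-SVP in the gas phase, and then a -71.5 kcal/mol reaction energy in electronic energy between the separate, relaxed molecules of the two sides at B3LYP-D3(BJ)/6-31G(d)//B3LYP-D3(BJ)/def2-SVP in the gas phase. The next entry is a -78.6 kcal/mol reaction energy in electronic energy between the separate, relaxed molecules of the two sides at PBE0-D3(BJ)/def2-SVP//B3LYP-D3(BJ)/def2-SVP in the gas phase. The last two entries are a -66.2 kcal/mol reaction energy in electronic energy between the separate, relaxed molecules of the two sides at M06-2X/def2-TZVP//B3LYP-D3(BJ)/def2-SVP in the gas phase and a -69.1 kcal/mol reaction energy in electronic energy between the separate, relaxed molecules of the two sides at ωB97X-D/def2-TZVP//B3LYP-D3(BJ)/def2-SVP in the gas phase.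

Let us go back to the barriers on the same geometries and set each of them against the level at which those geometries were optimised, in the same order. We take the dispersion term by itself to open the round. At B3LYP-D3(BJ)/def2-SVP, in electronic energy, the D3(BJ) dispersion term lowers the barrier, counted from the separated molecules, by 5.7 kcal/mol. For the change of basis set, in electronic energy in the gas phase, the change from B3LYP-D3(BJ)/def2-SVP to B3LYP-D3(BJ)/6-31G(d)//B3LYP-D3(BJ)/def2-SVP lowers the barrier, counted from the separated molecules, by 1.5 kcal/mol. For the second functional on the board, in electronic energy in the gas phase, the change from B3LYP-D3(BJ)/def2-SVP to PBE0-D3(BJ)/def2-SVP//B3LYP-D3(BJ)/def2-SVP moves the barrier, counted from the separated molecules, by 0.3 kcal/mol: the two values count as about the same. With the first of the two levels that share a basis set, in electronic energy in the gas phase, the change from B3LYP-D3(BJ)/def2-SVP to M06-2X/def2-TZVP//B3LYP-D3(BJ)/def2-SVP raises the barrier, counted from the separated molecules, by 9.0 kcal/mol. And with the second of them, in electronic energy in the gas phase, the change from B3LYP-D3(BJ)/def2-SVP to ωB97X-D/def2-TZVP//B3LYP-D3(BJ)/def2-SVP raises the barrier, counted from the separated molecules, by 8.6 kcal/mol.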